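`C[C:3](=[O:6])[N:5](C1OCCO1)[SiH3:4]>>C/[C:3]([O:6][SiH3:4])=[N:5]\C1OCCO1`

`CC[N:5]([SiH3:4])[C:3](C)=[O:6]>>CC/[N:5]=[C:3](\C)[O:6][SiH3:4]`

The pair shown is made of two reactions of a single class: from left to right as drawn, a 1,3-shift of a silyl group from nitrogen to oxygen each time.

The 1,3-dioxolan-2-yl member and the ethyl member share one reacting core: C3 carries a methyl group, O6 and N5, and the silicon atom Si4 carries three hydrogens. On the left-hand side of each reaction stands an amide, with C3 double-bonded to O6 and single-bonded to N5, and with N5 holding the silyl group through Si4. On the right-hand side stands an isomer of that amide. Si4-O6 is the new bond on that side, and Si4-N5 is lost. As drawn, N5-C3 rises to a double bond and C3-O6 drops to a single bond. The group that changes is the carbon substituent that is not part of the core. In the 1,3-dioxolan-2-yl member it is a five-membered ring of two oxygens and three carbons, attached through the carbon between the two oxygens. In the ethyl member it is a two-carbon chain, attached through its methylene carbon. On both sides of each reaction this group stands directly on N5, an atom whose bonds change, and next to C3 across that nitrogen. N5 has three neighbours on the left-hand side and two on the right-hand side: C3 and this group.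

The same structures, those optimised at B3LYP-D3(BJ)/def2-SVP, are used at both levels; either member's reaction energy is a difference between the reactant and the product, each at its lowest located minimum: right-hand side less left-hand side; the four reaction energies are electronic energies, computed for the gas phase; reaction energies are ranked with their signs, the more negative being the lower, and not ranked at 1.0 kcal/mol or less apart.

At M06-2X/def2-TZVP, 1.9 kcal/mol is computed as the reaction energy of the 1,3-dioxolan-2-yl member, 3.1 kcal/mol as that of the ethyl member: the 1,3-dioxolan-2-yl member is lower in reaction energy by 1.2 kcal/mol.

For the reaction energy at ωB97M-V/def2-TZVP the calculation returns 3.0 kcal/mol for the 1,3-dioxolan-2-yl member and 3.9 kcal/mol for the ethyl member; the two differ by 0.9 kcal/mol: too close to call.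

The difference, the ethyl member's reaction energy less the 1,3-dioxolan-2-yl member's, is what a formal exchange would cost or give: the ethyl member's reaction forwards together with the 1,3-dioxolan-2-yl member's backwards.

The shifts from M06-2X/def2-TZVP to ωB97M-V/def2-TZVP are +1.1 kcal/mol (the 1,3-dioxolan-2-yl member) and +0.8 kcal/mol (the ethyl member); the difference reads +1.2 kcal/mol at M06-2X/def2-TZVP and +0.9 kcal/mol at ωB97M-V/def2-TZVP and so changes by 0.3 kcal/mol.

Within the class (244 counted pairs from 171 reactions), a pair's difference changes by a median of 0.1 kcal/mol, against 0.9 kcal/mol for a reaction energy alone, both as sizes; in eight pairs out of ten the change is 0.4 kcal/mol or less; a lower member can be named at M06-2X/def2-TZVP in 109 pairs: at ωB97M-V/def2-TZVP the same member is lower in 93, the other in none, and the call is too close in 16; that count includes this pair.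

For one more pair from the class, the difference at M06-2X/def2-TZVP serves as the estimate at ωB97M-V/def2-TZVP, to within 0.4 kcal/mol eight times out of ten; of the 109 ranked pairs the ranking survives in 93; for a single reaction energy the median shift is 0.9 kcal/mol, two times the difference's 0.1 kcal/mol or more; what is measured is the change of level, not the error of either level.

This pair: a change of 0.3 kcal/mol in the difference, within the 0.4 kcal/mol that covers eight pairs in ten; and a ranking is possible at M06-2X/def2-TZVP (the 1,3-dioxolan-2-yl member lower) but not at ωB97M-V/def2-TZVP.

How often such an estimate holds was counted on some computed cases of the class; for further cases it may hold less often.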